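`N#CC[C:9](CC#N)=[O+:1][O-:2].Fc1cc(F)cc(C[OH:4])c1`

Notes on this step, for later. Left-hand partner: C9 carries two cyanomethyl arms, each a methylene group with a cyano group on its end, and C9 is double-bonded to O1. O1 bears a formal plus charge and is joined to O2, which bears a formal minus charge. The reacting end of this molecule is a chain of three atoms, C9, O1 and O2, with the formal charges on the two oxygens. Right-hand partner: O4 carries H4 and sits on a methylene group, and that methylene group stands on a six-membered benzene ring with two fluorine atoms, both meta to it. The cyano groups and the fluorine atoms stay as they are on both sides of the arrow.

The step as drawn: `N#CC[C:9](CC#N)=[O+:1][O-:2].Fc1cc(F)cc(C[OH:4])c1>>N#CC[C:9](CC#N)([O:1][OH:2])[O:4]Cc1cc(F)cc(F)c1`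

The step drawn here, read from left to right, is an addition of the O-H bond of a single water or alcohol molecule across a carbonyl oxide, computed in the gas phase.

Reading across the arrow: C9-O4 forms, O2-H4 forms, and O4-H4 breaks. C9-O1 drops to a single bond. On the right, C9 holds four single bonds: the two cyanomethyl arms, O1 and O4. O2 carries the former H4 there, and neither oxygen of the old chain has a formal charge any more. H4 changes oxygen, from O4 to O2, and O4 ends up on C9.

Now the path. Unless something else is named, an energy here is an electronic energy at B3LYP-D3(BJ)/def2-SVP in the gas phase and a barrier is counted from the complex of the two partners. Also, by bond order is meant the Wiberg bond order in the IAO basis. The bonds to look at are C9-O4, O2-H4 and O4-H4, the ones the drawing says must change. At 4% of the stretch of the path in which the bonds change, the electronic energy at B3LYP-D3(BJ)/def2-SVP in the gas phase is 6.8 kcal/mol above the complex of the two partners, with C9-O4 at 2.27 Å (bond order 0.13), O2-H4 at 1.74 Å (0.13), O4-H4 at 1.00 Å (0.74).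

Where does the transition state lie? The transition state comes at 34% of the stretch of the path in which the bonds change.

How high is the barrier? The climb comes out as a 9.0 kcal/mol barrier in electronic energy above the complex of the two partners at B3LYP-D3(BJ)/def2-SVP in the gas phase. Beside it stands an 8.4 kcal/mol barrier in electronic energy above the complex of the two partners at ωB97M-V/def2-TZVP//B3LYP-D3(BJ)/def2-SVP in the gas phase.

How far have the forming and breaking bonds come at the transition state? The three forming and breaking bonds have made 26% of their change in bond order at the transition state, on average: by that measure (under 40% early, over 60% late) it is early; where it lies on the way, in per cent of the stretch, is another measure. The path has a single stage.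

Now look again at C9-O4, and at H4 with its two oxygens, O2 and O4. At 50% of the stretch of the path in which the bonds change, the electronic energy at B3LYP-D3(BJ)/def2-SVP in the gas phase is 2.4 kcal/mol above the complex of the two partners, with C9-O4 at 1.89 Å (bond order 0.58), O2-H4 at 1.07 Å (0.61), O4-H4 at 1.40 Å (0.27). The point at 50% of that stretch is not the path's end: its energy stands 35.9 kcal/mol above the minimum at the product end of the path. The calculation gives a reaction energy of -33.5 kcal/mol in electronic energy between the minima at the two ends of the path at B3LYP-D3(BJ)/def2-SVP in the gas phase.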